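In `CC(=O)/[CH:2]=[N+:5](/C)[O-:8].CC(=O)[C:6]#[CH:1]>>CC(=O)[C@H:2]1[N:5](C)[O:8][C:6](C(C)=O)=[CH:1]1`, two bonds have to be made, C2-C1 and O8-C6, and none has to be broken outright. As drawn, from left to right, this step is a 1,3-dipolar cycloaddition of a nitrone to an alkyne. The nitrone `CC(=O)/[CH:2]=[N+:5](/C)[O-:8]` offers the three-atom chain C2, N5, O8. C2 carries one hydrogen and an acetyl group and is double-bonded to N5. N5 carries a methyl group and the formal positive charge. O8 is bonded to N5 alone and carries the formal negative charge. The alkyne `CC(=O)[C:6]#[CH:1]` offers the triple bond between C1 and C6. C1 is a terminal carbon with one hydrogen, and C6 carries another acetyl group. The pairing as drawn is a specific one: the nitrone carbon C2 is joined to the hydrogen-bearing alkyne carbon C1, and the nitrone oxygen O8 is joined to the acetyl-bearing alkyne carbon C6. Meanwhile C2-N5 drops to a single bond, and C1-C6 drops to a double bond. The two acetyl groups and the methyl group take no part in these changes, and each stays on the atom that carried it. The product `CC(=O)[C:6]1=[CH:1][C@@H:2](C(C)=O)[N:5](C)[O:8]1` contains a new five-membered ring made up of C2, N5, O8, C6 and C1, closed by the two new bonds. Its C2 now bears four single bonds and is drawn as a stereocentre, while N5 and O8 have lost their formal charges. Counted from the separated molecules: electronic energies, gas phase, geometries from B3LYP-D3(BJ)/def2-SVP throughout. The barrier of this step: 3.7 kcal/mol at B3LYP-D3(BJ)/def2-SVP; 8.1 kcal/mol at ωB97M-V/def2-TZVP; the move, +4.4 kcal/mol. The class's own record, 194 steps computed alike: a median move of +4.8 kcal/mol, eight of ten from +3.5 kcal/mol to +5.6 kcal/mol: this step lies inside that span. A next step of this class computed alike: its barrier at B3LYP-D3(BJ)/def2-SVP plus the class's median, give or take 1.3 kcal/mol, is what to expect at ωB97M-V/def2-TZVP: it held in eight of ten or more of these steps. For this step the sum is 8.5 kcal/mol and the barrier at ωB97M-V/def2-TZVP 8.1 kcal/mol: 0.4 kcal/mol apart, within the allowance.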